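Take the step `C[C:4](C)([O:1]N)[C:7](=O)[OH:5]>>C[C:4](C)([OH:5])[C:7](=O)[O:1]N` and begin with the ring in which its bonds change: at the saddle point the reacting atoms C4, O1, C7 and O5 form a ring of four atoms. In this step, as in every member of its class, two carbon-oxygen bonds form and two carbon-oxygen bonds break; the members are steps that start from one molecule, all from two public data sets and recomputed here. For the class it counts which bonds change and which of them share an atom, nothing else in the molecule; no member has more than 9 non-hydrogen atoms.

What molecule do you have on the left? It is a carboxylic acid with an aminooxy group on the carbon next to the carboxyl group. What sits at the reacting atoms? C4 bears two methyl groups, O1 and the carboxyl carbon C7, and it carries no hydrogen. C7 bears a doubly bonded oxygen and O5. O5 carries the hydrogen of the acid, and O1 carries the amino group through its nitrogen. Which bonds break? On C4, the C4-O1 bond breaks, and the aminooxy group is lost from that carbon. On C7, the C7-O5 bond breaks, and the hydroxyl group of the acid is lost from the carboxyl carbon. What is new on the right? C4-O5 forms, and C4 now bears a hydroxyl group. C7-O1 forms, and C7 now bears the aminooxy group as well as its doubly bonded oxygen.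

In this class one molecule passes through the saddle point; level, geometries and harmonic frequencies: B3LYP-D3(BJ)/def2-SVP; an ideal gas, 298.15 K, 1 atm; barriers count from the minimum at the reactant end of the path. A Gibbs free energy of activation adds to the electronic barrier the changes in zero-point energy, thermal enthalpy and, times minus the temperature, entropy. In electronic energy the barrier is 69.6 kcal/mol, in free energy 65.6 kcal/mol: this step's correction comes to -4.0 kcal/mol. The entropy term alone comes to -0.5 kcal/mol: a single molecule keeps its translation and nearly all its rotation on the way to the saddle point. -3.5 kcal/mol is the median correction over 127 of the class's steps, and -4.9 kcal/mol to -2.6 kcal/mol holds four in five of them; the step told here lies inside that range. The rule to carry over: electronic barrier less 3.5 kcal/mol gives the barrier in free energy, within 1.4 kcal/mol for at least four in five counted steps. What the median correction gives here, 66.1 kcal/mol, misses the computed 65.6 kcal/mol by 0.5 kcal/mol: inside the margin.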